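Read what sits at the labelled atoms of this step as drawn: `COC(=O)C[C:8]#[N+:4][S-:2].c1cc([C:1]#[CH:7])ccn1>>COC(=O)C[c:8]1[n:4][s:2][cH:7][c:1]1-c1ccncc1`. The step drawn here, read from left to right, is a 1,3-dipolar cycloaddition of a nitrile sulfide to an alkyne. What is on C8? A methylene group, and that methylene carries a methyl ester. C8 is triply bonded to N4, which bears the formal positive charge, and N4 is bonded to S2, which bears the formal negative charge and has no other partner. Now look at the alkyne, your other reactant. C1 carries a pyridine ring, joined at the ring carbon across from the ring nitrogen. C7 is the terminal alkyne carbon and carries one hydrogen. Which atoms meet? The product tells you: C8 is bonded to C1 by a new bond, and S2 is bonded to C7 by another new bond. Two bonds form, and between the drawn atoms none is lost. What do you have on the right-hand side? One neutral molecule with a five-membered ring made of C8, N4, S2, C7 and C1, and with no formal charges. C8-N4 and C1-C7, both triple in the reactants, are ring bonds here. The ester arm and the pyridine ring stand on neighbouring ring carbons, C8 and C1, and C7, bonded to sulfur, is the one ring carbon with a hydrogen. Both levels are run on one set of geometries, from B3LYP-D3(BJ)/def2-SVP; reaction energies are differences between the separate, relaxed molecules of the two sides; all energies are electronic energies in the gas phase. For this step the calculation gives a reaction energy of -74.6 kcal/mol at B3LYP/def2-SVP and of -84.0 kcal/mol at B3LYP-D3(BJ)/def2-SVP, a shift of -9.4 kcal/mol. In this class, with 396 steps counted, the shift has its median at -8.8 kcal/mol; -10.6 kcal/mol to -7.0 kcal/mol holds eight of ten; among those counted, this step lies inside that span. For a further step of this class, the reaction energy at B3LYP-D3(BJ)/def2-SVP is estimated as the one at B3LYP/def2-SVP less 8.8 kcal/mol, usually to within 1.8 kcal/mol (how far that span reaches from its median); that margin is on the change of level alone. Applied to this step, the rule turns -74.6 kcal/mol into -83.4 kcal/mol (less 8.8 kcal/mol), where B3LYP-D3(BJ)/def2-SVP gives -84.0 kcal/mol, a gap of 0.6 kcal/mol, inside the margin.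

How often such an estimate holds was counted on some computed cases of the class; for further cases it may hold less often.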